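In `N#CC[N:5]=[N+:2]=[N-:4].Br[C:8]#[CH:6]>>N#CC[n:5]1[n:2][n:4][cH:6][c:8]1Br`, you have to make two bonds, N5-C8 and N4-C6, and you break none outright.

The step drawn here, read from left to right, is a 1,3-dipolar cycloaddition of an azide to an alkyne.

What do you have on the left? One molecule is an azide, a chain of three nitrogens: N5 is double-bonded to N2 and N2 is double-bonded to N4, with a formal plus charge on N2 and a formal minus charge on N4. N5 also carries a methylene group, and that group bears a cyano group. The other molecule is bromoacetylene, with C8 triple-bonded to C6; C8 bears the bromine and C6 the hydrogen. And on the right? You have one molecule, a triazole, whose five-membered ring runs N5, N2, N4, C6, C8 and back to N5. The product carries no formal charges. In that ring, N5 with its methylene group is the neighbour of C8 with its bromine.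

Both levels are run on one set of geometries, from B3LYP-D3(BJ)/def2-SVP; a reaction energy is the difference between the separate, relaxed molecules of the two sides; the comparison is of electronic energies in the gas phase.

This step's reaction energy is -76.7 kcal/mol at B3LYP-D3(BJ)/def2-SVP and -69.2 kcal/mol at B3LYP-D3(BJ)/def2-TZVP; the shift is +7.5 kcal/mol.

Among the 427 steps counted for this class, the median shift is +8.2 kcal/mol and eight of ten fall between +7.1 kcal/mol and +9.3 kcal/mol; among those counted, this step lies inside that span.

With a further step of this class in hand, the estimate of the reaction energy at B3LYP-D3(BJ)/def2-TZVP is the value at B3LYP-D3(BJ)/def2-SVP plus 8.2 kcal/mol, with a margin of 1.1 kcal/mol, as far as that span reaches from the median; what the margin covers is the shift's spread among the counted steps, not the error of either level.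

On this step: -76.7 kcal/mol plus 8.2 kcal/mol gives -68.5 kcal/mol; the value computed at B3LYP-D3(BJ)/def2-TZVP is -69.2 kcal/mol; 0.7 kcal/mol apart, inside the margin.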